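The groups at the reacting atoms can be read straight off the drawn reaction, `Cc1cn[c:1]([O:5]/[CH:8]=[N:6]/C)nc1>>Cc1cn[c:1]([N:6](C)[CH:8]=[O:5])nc1`. As drawn, from left to right, this step is a Chapman rearrangement.

The reactant, `C/[N:6]=[CH:8]/[O:5][c:1]1ncc(C)cn1`, is a pyrimidine ring carrying a short open chain. The ring has six atoms, two of them nitrogen, and a methyl group stands on the ring carbon directly across from the chain. C1 is the ring carbon that carries the chain. Its two ring neighbours are the two ring nitrogens, and its third partner is O5, so C1 bears no hydrogen. O5 is a bridging oxygen, bonded to C1 on one side and to C8 on the other. C8 bears one hydrogen and is joined to N6 by a double bond. N6 carries a methyl group, which ends the chain.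

Four bonds are involved, all among C1, O5, C8 and N6. In the same step, the C1-N6 bond forms and the C1-O5 bond breaks. The O5-C8 bond rises to a double bond, and the C8-N6 bond drops to a single bond. C8 stays bonded to both O5 and N6 and keeps its hydrogen, and N6 keeps its methyl group. The ring is joined to the chain through oxygen on the left of the reaction and through nitrogen on the right.

What is new in the product, `Cc1cn[c:1]([N:6](C)[CH:8]=[O:5])nc1`, is the bond from the ring to nitrogen: C1 now bears N6, and N6 bears a formyl group made up of C8 and O5.

Gas phase, electronic energies, barriers from the reactant at its lowest located minimum; the geometries come from B3LYP-D3(BJ)/def2-SVP. This step's barrier is 35.3 kcal/mol at B3LYP-D3(BJ)/def2-SVP and 36.0 kcal/mol at B3LYP-D3(BJ)/def2-TZVP: it moves by +0.7 kcal/mol. Eight of ten of the 117 steps of its class computed alike show a move between -1.8 kcal/mol and +0.1 kcal/mol, with a median of -0.5 kcal/mol: this step lies over the upper end of that span. Between B3LYP-D3(BJ)/def2-SVP and B3LYP-D3(BJ)/def2-TZVP the class's median move is small, -0.5 kcal/mol: on a next step of this class computed alike it is the allowance that counts: 1.3 kcal/mol around the barrier at B3LYP-D3(BJ)/def2-SVP with the median added, as in eight of ten or more of these steps. This step's own sum, 34.8 kcal/mol, misses its barrier at B3LYP-D3(BJ)/def2-TZVP by 1.2 kcal/mol: within the allowance; that allowance is the span's longer side: a step can lie beyond the nearer end of the span and within the allowance; without the median added the miss is 0.7 kcal/mol; this step is itself among the 117 steps counted.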